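`C[C:7](=O)[O:4]/[C:3](C)=[C:1](/C(F)F)[C:2](C(F)(F)F)=[O:8]`

An acetyl group sits on O4, a methyl group on C3, a difluoromethyl group on C1 and a trifluoromethyl group on C2 in this reaction: `C[C:7](=O)[O:4]/[C:3](C)=[C:1](/C(F)F)[C:2](C(F)(F)F)=[O:8]>>C[C:7](=O)[O:8]/[C:2](C(F)(F)F)=[C:1](/C(F)F)[C:3](C)=[O:4]`. The step drawn here, read from left to right, is a 1,5-shift of an acyl group between the two oxygens of an enol ester of a 1,3-dicarbonyl compound.

In the reactant, `C[C:7](=O)[O:4]/[C:3](C)=[C:1](\[C:2](=[O:8])C(F)(F)F)C(F)F`, C7 is the carbonyl carbon of the acetyl group. It carries a methyl group and a doubly bonded oxygen of its own, and a single bond joins it to O4. O4 in turn is joined to C3, the enol carbon, which stands in a double bond to C1. C1 is joined by a single bond to C2, and C2 is a ketone carbon with a double bond to O8. As drawn, O4 and C2 stand on the same side of the C1-C3 double bond, and this places the ketone oxygen O8 on the same end of the molecule as the acetyl group. C7 has two oxygens within reach of its label in the drawing: O4, its partner on the left, and O8, its partner on the right.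

One bond forms, O8-C7, and one bond breaks, O4-C7. In the same step, O8-C2 drops to a single bond and C2-C1 rises to a double bond, while C1-C3 drops to a single bond and C3-O4 rises to a double bond. The methyl group on C3, the difluoromethyl group on C1 and the trifluoromethyl group on C2 stay on their carbons, and the atoms on the two sides of the arrow are the same. What is new in the product, `C[C:7](=O)[O:8]/[C:2](=[C:1](\[C:3](C)=[O:4])C(F)F)C(F)(F)F`, is that the enol carbon C2 bears the trifluoromethyl group and the acetylated oxygen O8, and the ketone carbon C3 bears the methyl group.

B3LYP-D3(BJ)/def2-SVP for energies, geometries and harmonic frequencies alike, an ideal gas at 298.15 K and 1 atm; in this class one molecule passes through the saddle point, and barriers count from the reactant at its lowest located minimum. From electronic to Gibbs free energy a barrier adds three changes: zero-point energy, thermal enthalpy, and entropy times minus the temperature. This reaction's barrier: 12.1 kcal/mol in electronic energy, 12.7 kcal/mol in free energy; the correction is +0.6 kcal/mol. One molecule keeps its translation and nearly all its rotation: the entropy term alone comes to +1.7 kcal/mol. Over 213 counted reactions of the class: a median of +0.7 kcal/mol, -0.2 kcal/mol to +1.6 kcal/mol for four in five; here it lies inside that range. What to try on a further reaction of the class: add 0.7 kcal/mol, allow a margin of 0.9 kcal/mol; at least four cases in five stayed inside that. This reaction's own sum, 12.8 kcal/mol, misses the computed 12.7 kcal/mol by 0.1 kcal/mol: inside the margin.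

How often such an estimate holds was counted on some computed cases of the class; for further cases it may hold less often.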